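On the page the step reads `N[C:7](N)=[C:8](N)C[C:1](O)=[O:9]>>N[C:7]1(N)[O:9][C@@:1]2(O)C[C@:8]21N`.

A carbon-carbon bond forms, a carbon-oxygen bond forms, a carbon-carbon double bond becomes a single bond and a carbon-oxygen double bond becomes a single bond: this step and the other members of its class, steps that start from one molecule, taken from a public data set and computed anew, share this pattern of bonds.

For the class it counts which bonds change and which of them share an atom, nothing else in the molecule; no member has more than 9 non-hydrogen atoms.

Two amino groups sit on C7, and a third sits on C8, the other end of the alkene. Neither alkene carbon carries a hydrogen. C8 also carries a methylene group, and that methylene links it to C1, the carbon of a carboxylic acid. C1 bears the hydroxyl group and the carbonyl oxygen O9. The reactant is one open chain of four carbons, with C7 at one end and C1 at the other, and the methylene carbon is the only atom between the alkene and the acid carbon. Two bonds form: C1-C8 joins the acid carbon to the alkene carbon across the methylene, and C7-O9 joins the carbonyl oxygen to the carbon with two amino groups. C7-C8 drops to a single bond, and C1-O9 drops to a single bond. The product is a bicycle: a ring of four atoms, C1, O9, C7 and C8, shares the new C1-C8 bond with a ring of three atoms, C1, C8 and the methylene carbon. In it C7 bears two amino groups and O9, C8 bears one amino group, and C1 bears the hydroxyl group and O9. C1 and C8 are drawn as stereocentres.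

The geometries come from B3LYP-D3(BJ)/def2-SVP; the barriers, electronic energies in the gas phase, count from the minimum at the reactant end of the path.

Between M06-2X/def2-TZVP and ωB97M-V/def2-TZVP this step's barrier moves by -1.5 kcal/mol: from 57.5 kcal/mol to 56.0 kcal/mol.

The 118 steps of its class computed alike show -1.8 kcal/mol in the median for that change, eight of ten between -2.7 kcal/mol and -0.7 kcal/mol: this step lies inside that span.

For a next step of this class computed alike, add the class's median to its barrier at M06-2X/def2-TZVP and allow 1.1 kcal/mol either way for the barrier at ωB97M-V/def2-TZVP: eight of ten or more of the counted steps lay inside.

Left as it stands, this step's 57.5 kcal/mol at M06-2X/def2-TZVP lies 1.5 kcal/mol from its barrier at ωB97M-V/def2-TZVP; adding the median gives 55.7 kcal/mol and leaves 0.3 kcal/mol: within the allowance.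

This step is itself among the 118 steps counted.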